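Notes to self on this rearrangement, starting from the drawing `COC/[CH:2]=[CH:4]/[CH2:7][O:3][C:6](OC)=[CH2:1]>>COC[C@H:2]([CH2:1][C:6](OC)=[O:3])[CH:4]=[CH2:7]`. In `[CH2:1]=[C:6](OC)[O:3][CH2:7]/[CH:4]=[CH:2]/COC` the methylene end C1 is double-bonded to C6, and C6 carries a methoxy group plus the allylic oxygen O3. O3 is joined to the methylene C7, which leads on to C4 and C2; C2 carries a methoxymethyl group. Going to `[CH2:7]=[CH:4][C@H:2](COC)[CH2:1][C:6](=[O:3])OC`, C1-C2 forms and O3-C7 breaks. C6-O3 rises to a double bond, as does C7-C4, whereas C1-C6 drops to a single bond, and likewise C4-C2. The reacting atoms form a ring of six atoms at the saddle point, in the chair shape.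

What would one expect with no numbers at hand? The forecaster reasoned that the methoxy group on C6 feeds electrons into the C1-C6 double bond, so that C1 should attack C2 more readily and the barrier should sit below that of a bare allyl vinyl ether. It thought the methoxymethyl group on C2 would push the barrier up only slightly. For the reaction energy, the forecaster argued that a carbon-oxygen single bond and a carbon-carbon double bond are traded for a carbon-carbon single bond and a carbon-oxygen double bond, and it expected a clearly downhill step helped further by making an ester.

Convention for these notes: what follows is electronic energy at ωB97M-V/def2-TZVP on geometries from B3LYP-D3(BJ)/def2-SVP in the gas phase wherever nothing else is named, with each barrier counted from the reactant at its lowest located minimum. For the chair saddle point I get a barrier in electronic energy above the reactant at its lowest located minimum at ωB97M-V/def2-TZVP//B3LYP-D3(BJ)/def2-SVP in the gas phase that comes to 23.8 kcal/mol. On the barrier height: the blind forecast of 23.0 kcal/mol for the barrier in electronic energy above the reactant at its lowest located minimum at ωB97M-V/def2-TZVP//B3LYP-D3(BJ)/def2-SVP in the gas phase lies 0.8 kcal/mol under the calculated value and counts as a hit. The other side of the step shows a reaction energy in electronic energy between the separate, relaxed molecules of the two sides at ωB97M-V/def2-TZVP//B3LYP-D3(BJ)/def2-SVP in the gas phase that comes to -37.1 kcal/mol. The blind forecast of -27.0 kcal/mol for the reaction energy in electronic energy between the separate, relaxed molecules of the two sides at ωB97M-V/def2-TZVP//B3LYP-D3(BJ)/def2-SVP in the gas phase lies 10.1 kcal/mol over the calculated value.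

Now the kinds of energy, one at a time. With zero-point energy, going from electronic energy to electronic energy with zero-point energy at B3LYP-D3(BJ)/def2-SVP in the gas phase lowers the barrier, counted from the reactant at its lowest located minimum, by 1.1 kcal/mol. Next, going from electronic energy to enthalpy at B3LYP-D3(BJ)/def2-SVP in the gas phase lowers the barrier, counted from the reactant at its lowest located minimum, by 1.4 kcal/mol. The harmonic treatment gives a barrier in free energy (harmonic, 1 atm) above the reactant at its lowest located minimum at ωB97M-V/def2-TZVP//B3LYP-D3(BJ)/def2-SVP in the gas phase that comes to 23.9 kcal/mol. Reminder on Grimme's treatment of low modes: each vibration's entropy is placed between that of a harmonic oscillator and that of a free rotor, closer to the rotor the softer the vibration, while zero-point energy and enthalpy stay harmonic. Treated that way, the step has a barrier in free energy (low modes after Grimme, 1 atm) above the reactant at its lowest located minimum at ωB97M-V/def2-TZVP//B3LYP-D3(BJ)/def2-SVP in the gas phase that comes to 23.3 kcal/mol. Changing the standard state leaves a barrier in free energy (harmonic, 1 M) above the reactant at its lowest located minimum at ωB97M-V/def2-TZVP//B3LYP-D3(BJ)/def2-SVP in the gas phase that comes to 23.9 kcal/mol.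

Then the levels: keeping the structures of the saddle point and of the minima on both sides as B3LYP-D3(BJ)/def2-SVP gave them, the barrier in electronic energy above the reactant at its lowest located minimum in the gas phase is 19.5 kcal/mol at B3LYP-D3(BJ)/def2-SVP, 20.7 kcal/mol at PBE0-D3(BJ)/def2-TZVP, 25.7 kcal/mol at ωB97X-D/def2-SVP, 23.9 kcal/mol at ωB97X-D/def2-TZVP and 23.8 kcal/mol at ωB97M-V/def2-TZVP. As shifts, set against B3LYP-D3(BJ)/def2-SVP, PBE0-D3(BJ)/def2-TZVP//B3LYP-D3(BJ)/def2-SVP raises the barrier, counted from the reactant at its lowest located minimum, by 1.3 kcal/mol, both in electronic energy in the gas phase. Also, set against B3LYP-D3(BJ)/def2-SVP, ωB97X-D/def2-SVP//B3LYP-D3(BJ)/def2-SVP raises the barrier, counted from the reactant at its lowest located minimum, by 6.2 kcal/mol, both in electronic energy in the gas phase. With the triple-zeta basis, set against B3LYP-D3(BJ)/def2-SVP, ωB97X-D/def2-TZVP//B3LYP-D3(BJ)/def2-SVP raises the barrier, counted from the reactant at its lowest located minimum, by 4.5 kcal/mol, both in electronic energy in the gas phase.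

Solvent models to finish. For acetonitrile, going from the gas phase to the SMD (solvation model based on density) continuum model of acetonitrile at B3LYP-D3(BJ)/def2-SVP, in electronic energy, moves the barrier, counted from the reactant at its lowest located minimum, by 0.2 kcal/mol, which counts as about the same. For toluene, going from the gas phase to the SMD (solvation model based on density) continuum model of toluene at B3LYP-D3(BJ)/def2-SVP, in electronic energy, moves the barrier, counted from the reactant at its lowest located minimum, by 0.1 kcal/mol, which counts as about the same.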